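Notes for later, on this one saddle point. Start with the groups, reading `C/[CH:3]=[N+:6](/C)[O-:8].C/[CH:2]=[CH:9]/C1OCCO1>>C[C@@H:3]1[N:6](C)[O:8][C@H:9](C2OCCO2)[C@H:2]1C` from the left. C3 carries a methyl group and a hydrogen and is double-bonded to N6. N6 carries another methyl group and O8, and the drawing puts the positive charge on N6 and the negative charge on O8. In the other molecule C2 and C9 are joined by the double bond. C2 carries a methyl group and a hydrogen. C9 carries a hydrogen and a ring of five atoms, with two oxygens on the carbon bonded to C9 and two methylene carbons between those oxygens.

As drawn, from left to right, this step is a 1,3-dipolar cycloaddition of a nitrone to an alkene.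

The bond changes can be read off the drawing too. C3-C2 forms and O8-C9 forms. C3-N6 drops to a single bond, and C2-C9 drops to a single bond. In the product C3, N6, O8, C9 and C2 stand in a ring of five atoms, with methyl groups on C3, N6 and C2 and the oxygen-bearing ring on C9.

At the saddle point the reacting atoms form a ring of five atoms, and the shape is endo, with methyl as the reference group on the alkene. The geometries come from B3LYP-D3(BJ)/def2-SVP in the gas phase: the saddle point and the minima on both sides were optimised there, and every other level is a single point on those structures.

So what is open? How high is this barrier at each level, and how far apart do the levels put it? What happens to the reaction energy from one level to the next?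

The setting, unless another is named: electronic energy, B3LYP-D3(BJ)/def2-SVP, the gas phase, with a barrier measured from the separated molecules.

Start with the other basis set under the same functional: going from B3LYP-D3(BJ)/def2-SVP to B3LYP-D3(BJ)/6-31G(d)//B3LYP-D3(BJ)/def2-SVP, in electronic energy in the gas phase, moves the barrier, counted from the separated molecules, by 0.1 kcal/mol: the two values count as about the same. Now a change of both functional and basis set: going from B3LYP-D3(BJ)/def2-SVP to M06-2X/def2-TZVP//B3LYP-D3(BJ)/def2-SVP, in electronic energy in the gas phase, raises the barrier, counted from the separated molecules, by 7.9 kcal/mol. Both change again for the remaining level: going from B3LYP-D3(BJ)/def2-SVP to ωB97X-D/6-311+G(d,p)//B3LYP-D3(BJ)/def2-SVP, in electronic energy in the gas phase, raises the barrier, counted from the separated molecules, by 6.4 kcal/mol.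

And the barriers themselves? Level after level on the same structures (the saddle point and the minima on both sides, from B3LYP-D3(BJ)/def2-SVP), the barrier in electronic energy above the separated molecules in the gas phase reads 8.9 kcal/mol at B3LYP-D3(BJ)/def2-SVP, 9.0 kcal/mol at B3LYP-D3(BJ)/6-31G(d), 16.8 kcal/mol at M06-2X/def2-TZVP and 15.3 kcal/mol at ωB97X-D/6-311+G(d,p).

Now the other side of the saddle point, the ring product against the two separated reactants. The geometry's own level gives a reaction energy of -32.1 kcal/mol in electronic energy between the separate, relaxed molecules of the two sides at B3LYP-D3(BJ)/def2-SVP in the gas phase. The single point with the other basis set gives a reaction energy of -32.8 kcal/mol in electronic energy between the separate, relaxed molecules of the two sides at B3LYP-D3(BJ)/6-31G(d)//B3LYP-D3(BJ)/def2-SVP in the gas phase. Next comes a reaction energy of -32.7 kcal/mol in electronic energy between the separate, relaxed molecules of the two sides at M06-2X/def2-TZVP//B3LYP-D3(BJ)/def2-SVP in the gas phase. The remaining single point gives a reaction energy of -33.1 kcal/mol in electronic energy between the separate, relaxed molecules of the two sides at ωB97X-D/6-311+G(d,p)//B3LYP-D3(BJ)/def2-SVP in the gas phase.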